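The reactant end of the path holds the two partners of `C/[N+:1]([CH2-:9])=[CH:4]\C#N.N#CC[N:3]=[CH2:2]>>C[N:1]1[CH2:9][N:3](CC#N)[CH2:2][C@H:4]1C#N`. As drawn, from left to right, this step is a 1,3-dipolar cycloaddition of an azomethine ylide to an imine. In the left-hand partner, N1 bears a formal positive charge and a methyl group. N1 is joined to C9, a methylene carbon with a formal negative charge, and by a double bond to C4, which carries one hydrogen and a cyano group. The atoms C9, N1 and C4 make up the dipole, with N1 as its middle atom. In the other partner, C2 is a methylene carbon joined by a double bond to N3, and N3 bears a cyanomethyl group.

Two bonds form as drawn: C4-C2 and C9-N3. C2-N3 and N1-C4 each drop to a single bond. The ring of `C[N:1]1[CH2:9][N:3](CC#N)[CH2:2][C@H:4]1C#N` has five members. It runs from N1 through C9, N3, C2 and C4 and back to N1, so C9 ends up between N1 and N3, and C2 between N3 and C4. Both cyano groups and the methyl group stay as drawn, and the product carries no formal charges. Open are the place of the transition state on the path, its height, and the progress of the two forming bonds there.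

Unless the sentence names something else, read every energy as electronic energy at B3LYP-D3(BJ)/def2-SVP in the gas phase and every barrier as measured from the complex of the two partners. The bond orders are of Wiberg's kind, in the IAO basis. The bonds to look at are C4-C2 and C9-N3: at 2% of the stretch of the path in which the bonds change, the electronic energy at B3LYP-D3(BJ)/def2-SVP in the gas phase is 1.2 kcal/mol above the complex of the two partners, with C4-C2 at 2.66 Å (bond order 0.11), C9-N3 at 2.66 Å (0.08).

Where does the transition state lie? The transition state lies at 41% of the stretch of the path in which the bonds change. How high does it stand? The climb to it comes out as a 4.5 kcal/mol barrier in electronic energy above the complex of the two partners at B3LYP-D3(BJ)/def2-SVP in the gas phase. The same saddle point carries a 5.3 kcal/mol barrier in electronic energy above the complex of the two partners at ωB97M-V/def2-TZVP//B3LYP-D3(BJ)/def2-SVP in the gas phase. How far have C4-C2 and C9-N3 come at this saddle point? The two forming bonds have made 30% of their change in bond order at the transition state, on average: by that measure (under 40% early, over 60% late) it is early; where it lies on the way, in per cent of the stretch, is another measure. Its shape is endo: the cyanomethyl group on N3 points to the side of the dipole's middle atom, N1. The path runs in one stage.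

Back at C4-C2 and C9-N3, at 96% of the stretch of the path in which the bonds change, the electronic energy at B3LYP-D3(BJ)/def2-SVP in the gas phase is 26.2 kcal/mol below the complex of the two partners, with C4-C2 at 1.74 Å (bond order 0.86), C9-N3 at 1.55 Å (0.92). The point at 96% of that stretch is not the path's end: its energy stands 8.7 kcal/mol above the minimum at the product end of the path. The step has a reaction energy that comes to -34.9 kcal/mol in electronic energy between the minima at the two ends of the path at B3LYP-D3(BJ)/def2-SVP in the gas phase. For steps of this kind the more reliable ωB97M-V/def2-TZVP puts the reaction energy about 8 kcal/mol lower than B3LYP-D3(BJ)/def2-SVP does, which would make it about -43 kcal/mol for this step.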